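Which bonds have to be made and broken in `O=[S@:6]1[CH2:8][C:4](c2ccncc2)=[CH:3][CH2:1][O:9]1>>O=[S:6]=[O:9].c1cc([C:4](=[CH2:8])[CH:3]=[CH2:1])ccn1`, and what can we say of this step and of others like it?

Start with C8-S6 and C1-O9: these two bonds break, and no pair of atoms that stands apart on the left is joined on the right. The step drawn here, read from left to right, is a retro-hetero-Diels-Alder loss of sulfur dioxide from a sultine to a diene.

Now look at the sultine itself. Its ring has six atoms, and going round from sulfur they are S6, C8, C4, C3, C1 and O9. S6 carries a second oxygen, doubly bonded outside the ring, and is drawn with a defined configuration. C8 and C1 are methylene carbons, C3 bears one hydrogen, and C4 bears a pyridine ring, joined through the carbon opposite the ring nitrogen. C4 and C3 share the double bond of the sultine ring.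

On the product side stand two separate molecules. One is sulfur dioxide, in which S6 holds O9 and the second oxygen, and O9-S6 rises to a double bond. The other is the diene, an open chain running C8, C4, C3, C1. C8-C4 rises to a double bond and C3-C1 rises to a double bond, while C4-C3 drops to a single bond.

The comparison is of electronic energies in the gas phase; both levels are run on one set of geometries, from B3LYP-D3(BJ)/def2-SVP; a reaction energy is the difference between the separate, relaxed molecules of the two sides. At B3LYP-D3(BJ)/def2-SVP this step's reaction energy is 16.5 kcal/mol; at ωB97M-V/def2-TZVP it is 9.9 kcal/mol: a shift of -6.6 kcal/mol. Within the class, over 326 counted steps, the same change of level shifts the reaction energy by -5.8 kcal/mol in the median, by -6.9 kcal/mol to -4.1 kcal/mol in eight of ten; among those counted, this step lies inside that span. Given a further step of the class, the estimate of the reaction energy at ωB97M-V/def2-TZVP is the value at B3LYP-D3(BJ)/def2-SVP less 5.8 kcal/mol; the margin is 1.7 kcal/mol, as far as that span reaches from the median; that margin is on the change of level alone. Applied to this step, the rule turns 16.5 kcal/mol into 10.7 kcal/mol (less 5.8 kcal/mol), against 9.9 kcal/mol at ωB97M-V/def2-TZVP; the difference, 0.8 kcal/mol, is inside the margin.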